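`NC(=O)[CH2:7]/[CH:8]=[CH:10]\[CH:3]=[CH:5]/[CH:4]=[CH2:6]>>NC(=O)/[CH:7]=[CH:8]/[CH:10]=[CH:3]\[CH:5]=[CH:4]/[CH3:6]`

`CC(C)(C)[CH2:7]/[CH:8]=[CH:10]\[CH:3]=[CH:5]/[CH:4]=[CH2:6]>>CC(C)(C)/[CH:7]=[CH:8]/[CH:10]=[CH:3]\[CH:5]=[CH:4]/[CH3:6]`

Each of the two reactions drawn here, read from left to right, is a [1,7]-sigmatropic hydrogen shift.

The single change sits on C7: the carbamoyl member bears a carbamoyl group there, a carbonyl carbon with an amino group on it, and the tert-butyl member bears a tert-butyl group, a carbon with three methyl groups on it. Everything else in the two drawings is the same. Each reactant is an open chain of seven carbons, running C7, C8, C10, C3, C5, C4, C6. C7 is a saturated carbon with two hydrogens, one of them named H7. The chain holds three alternating double bonds, C8-C10, C3-C5 and C4-C6, and C6 is the methylene end. The same bonds change in both members: H7-C7 breaks and H7-C6 forms, which places H7 at the opposite end of the chain. Of the chain bonds, C8-C10, C3-C5 and C4-C6 each drops to a single bond; C7-C8, C10-C3 and C5-C4 each rises to a double bond. The changed group stands directly on C7, the atom whose bond to H7 breaks. Each product is an open chain with three alternating double bonds, a methyl group at C6 and the changed group on the double-bond carbon C7.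

Which barrier is the lower is said only for gaps over 1.0 kcal/mol; one set of geometries, from the gas phase, serves both media; the kind of energy and the level stay the same throughout: electronic energy, at B3LYP-D3(BJ)/def2-SVP; a barrier means, for both members, the height above the reactant at its lowest located minimum. The barriers in the gas phase are 18.9 kcal/mol for the carbamoyl member and 21.4 kcal/mol for the tert-butyl member; between the two lies a gap of 2.5 kcal/mol, the carbamoyl member being the lower. The carbamoyl member comes to a barrier of 18.9 kcal/mol in a conductor-like polarizable continuum model of toluene, the tert-butyl member to one of 21.6 kcal/mol: the carbamoyl member has the lower barrier, by 2.7 kcal/mol. Going from the gas phase to the conductor-like model of toluene, the barrier of the carbamoyl member moves by 0.0 kcal/mol, that of the tert-butyl member by +0.2 kcal/mol; taken as the tert-butyl member's barrier less the carbamoyl member's, the gap is +2.5 kcal/mol in the gas phase and +2.7 kcal/mol in the conductor-like model of toluene, a move of 0.2 kcal/mol. With 164 pairs of 66 reactions of this class counted, the sizes of the moves have these medians: 0.3 kcal/mol for a barrier, 0.1 kcal/mol for a gap; for eight of ten gaps the move is 0.3 kcal/mol or less; of the 102 pairs whose gap is called in the gas phase, the order in the conductor-like model of toluene is the same in 98, the reverse in none and too close to call in 4; the count takes in this pair too. When a further pair of the class is taken up, carry the gap over from the gas phase to the conductor-like model of toluene unchanged and allow 0.3 kcal/mol, which covers eight cases of ten; a single barrier is another matter: its median move, 0.3 kcal/mol, is at least twice the gap's, 0.1 kcal/mol; the 0.3 kcal/mol comes from the spread of the gaps' moves and says nothing of the error of the continuum model. The gap of this pair moves by 0.2 kcal/mol, which lies within the 0.3 kcal/mol that covers eight cases of ten; the carbamoyl member has the lower barrier in the gas phase and in the conductor-like model of toluene alike: the order holds.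

How often such an estimate holds was counted on some computed cases of the class; for further cases it may hold less often.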